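Question: which bonds are made and broken in `CC(C)(C)[C:1](=[O:2])[SiH3:8]>>CC(C)(C)[C:1][O:2][SiH3:8]`, and what does the barrier of this step come to? The bond Si8-O2 has to be made and the bond Si8-C1 has to be broken. As drawn, from left to right, this step is a 1,2-shift of silicon from carbon to oxygen in an acylsilane. The reactant, `CC(C)(C)[C:1](=[O:2])[SiH3:8]`, has a carbonyl group in which C1 is doubly bonded to O2. C1 carries two other substituents: the silyl group, whose silicon Si8 bears three hydrogens, and a carbon bearing three methyl groups. In the product, `CC(C)(C)[C:1][O:2][SiH3:8]`, O2 is a bridge with two single bonds, one to C1 and one to Si8. C1-O2 drops to a single bond. C1 has two bonds in the product, to O2 and to the carbon bearing the methyl groups, and is drawn as a carbene carbon. One level serves throughout, B3LYP-D3(BJ)/def2-SVP, and the energies are electronic; barriers are heights above the reactant at its lowest located minimum; the geometries are those optimised in the gas phase, and a solvent model enters by single-point energies on them. In the gas phase this step's barrier is 37.7 kcal/mol; in a conductor-like polarizable continuum model of toluene it is 38.2 kcal/mol; the shift with the change of medium is +0.5 kcal/mol. Taking the 105 counted steps of the class together, this change of medium moves the barrier by +0.5 kcal/mol in the median; +0.1 kcal/mol to +0.9 kcal/mol covers eight of ten steps; this step belongs to those counted and lies within that span. Where a further step of this class comes in, the estimate of the barrier in the conductor-like model of toluene is the value in the gas phase plus 0.5 kcal/mol, plus or minus 0.4 kcal/mol, the span's greatest distance from the median; the margin takes up the spread of the shift: how near a continuum model comes to a real solvent is another matter; the margin of this class is larger than half of its median shift (0.4 kcal/mol against 0.5 kcal/mol): in eight of ten counted steps the barrier shifts the same way, by +0.1 kcal/mol at one end and +0.9 kcal/mol at the other. For the step at hand, 37.7 kcal/mol plus 0.5 kcal/mol gives 38.2 kcal/mol, the very value computed in the conductor-like model of toluene, to the tenth; the barrier in the gas phase, left as it is, lies 0.5 kcal/mol from the value computed in the conductor-like model of toluene. This step's gas-phase barrier is better taken from ωB97M-V/def2-TZVP, which on the same geometries gives 30.2 kcal/mol.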